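Take the ring of atoms in which the bonds change, and read it off the drawn step before anything else: `CC[N:8]=[N+:4]=[N-:9].COC(=O)C[C:3]#[C:2]C>>CC[n:8]1[n:4][n:9][c:3](CC(=O)OC)[c:2]1C`. At the saddle point the reacting atoms form a ring of five atoms: N8, N4 and N9 from the azide, C2 and C3 from the alkyne. What do the structures alone tell us? N8 carries the ethyl group, C2 carries the methyl group, and C3 carries the methylene that leads to the ester group. Two bonds form, N8-C2 and N9-C3. The step drawn here, read from left to right, is a 1,3-dipolar cycloaddition of an azide to an alkyne.

A sceptic now has to ask what this saddle point rests on. The saddle point and the minima on both sides were optimised at B3LYP-D3(BJ)/def2-SVP. The levels M06-2X/6-311+G(d,p) and PBE0-D3(BJ)/def2-TZVP are single points on those geometries. So three questions stay open. What does each change of level do to the barrier? What are the barriers themselves? And how much energy separates the two sides of the step?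

Energies are given in electronic energy at B3LYP-D3(BJ)/def2-SVP in the gas phase, unless something else is named, and a barrier is counted from the separated molecules.

Begin with the shifts, taking the levels one at a time. In the calculation, set against B3LYP-D3(BJ)/def2-SVP, M06-2X/6-311+G(d,p)//B3LYP-D3(BJ)/def2-SVP raises the barrier, counted from the separated molecules, by 5.9 kcal/mol, both in electronic energy in the gas phase. The next single point needs the same check, and here the calculation has this: set against B3LYP-D3(BJ)/def2-SVP, PBE0-D3(BJ)/def2-TZVP//B3LYP-D3(BJ)/def2-SVP raises the barrier, counted from the separated molecules, by 3.4 kcal/mol, both in electronic energy in the gas phase.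

What figures stand behind those two shifts? The starting point is the level of the geometry, where the computed step has a barrier in electronic energy above the separated molecules at B3LYP-D3(BJ)/def2-SVP in the gas phase that comes to 14.4 kcal/mol. The first single point gives a barrier in electronic energy above the separated molecules at M06-2X/6-311+G(d,p)//B3LYP-D3(BJ)/def2-SVP in the gas phase that comes to 20.3 kcal/mol. The second single point gives a barrier in electronic energy above the separated molecules at PBE0-D3(BJ)/def2-TZVP//B3LYP-D3(BJ)/def2-SVP in the gas phase that comes to 17.8 kcal/mol.

One question remains, and it concerns the two ends of the path, with the reactants on one side and the product on the other. The calculation assigns the step a reaction energy in electronic energy between the separate, relaxed molecules of the two sides at B3LYP-D3(BJ)/def2-SVP in the gas phase that comes to -76.7 kcal/mol. The first single point gives a reaction energy in electronic energy between the separate, relaxed molecules of the two sides at M06-2X/6-311+G(d,p)//B3LYP-D3(BJ)/def2-SVP in the gas phase that comes to -76.3 kcal/mol. The second gives a reaction energy in electronic energy between the separate, relaxed molecules of the two sides at PBE0-D3(BJ)/def2-TZVP//B3LYP-D3(BJ)/def2-SVP in the gas phase that comes to -78.9 kcal/mol.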